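How high is the barrier for `C=[C:2]([O:8]C)[CH:5](C)[O:1]O>>C=[C:2]([O:1]O)[CH:5](C)[O:8]C`, and what does its transition state look like?

A forecaster seeing only these structures thought first of a concerted exchange of two oxygen groups between two neighbouring carbons. Let us read the drawing with the same patience. In the reactant, C2 carries the terminal methylene through a double bond and also the methoxy group through O8. Its neighbour C5 carries a methyl group and the hydroperoxy group through O1. In the product the two oxygen groups have changed places: C5-O8 and C2-O1 form, while C5-O1 and C2-O8 break. The reacting atoms make a ring of four atoms at the transition state.

The forecaster pictured both oxygens bridged over C2 and C5, each with partly made and partly broken bonds to the two carbons. It reasoned that four electrons would have to reorganise through that ring. It expected that neither oxygen could relieve the electron deficiency on the carbon it was leaving without donating to the carbon it was approaching. The forecaster thought the oxygen lone pairs would help somewhat, but it reasoned that the step should remain thermally demanding. It reasoned that the methoxy lone pair would conjugate with the double bond in the reactant, and that the hydroperoxy oxygen would donate more weakly in the product. The forecaster concluded that the symmetry of the exchange should keep the transition state central. The forecaster expected the two partial bonds at C2 to be long and close to equal, with the bond to O1 marginally the longer.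

Keep that picture in mind, and let us walk through the calculation one bond at a time. The saddle point carries a single imaginary frequency of 857i cm-1. C2-O8 makes up 26% of the stretching of the four forming and breaking bonds in the imaginary mode, and C2-O1 makes up 24% of the stretching of the four forming and breaking bonds in the imaginary mode.

Take the departing methoxy oxygen at C2. The path opens with C2-O8 measuring 1.37 Å at the reactant end of the path, and the saddle point has C2-O8 measuring 1.91 Å at the transition state. The forecast of 1.98 Å for C2-O8 came out 0.07 Å too long, which counts as a hit.

C2-O1 is the new bond at that carbon. The path closes with C2-O1 measuring 1.38 Å at the product end of the path, and the saddle point has C2-O1 measuring 2.05 Å at the transition state. The forecast of 2.02 Å for C2-O1 came out 0.03 Å too short, which counts as a hit.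

Now cross over to the other carbon. The computed saddle point there has C5-O1 measuring 2.01 Å and C5-O8 measuring 1.88 Å.

Lengths alone leave your second question open, so we turn to how far each bond has come. By bond order is meant the Wiberg bond order in the IAO basis, by charge the IAO charge, at B3LYP-D3(BJ)/def2-SVP. The saddle point has C5-O1 with a bond order of 0.31 at the transition state and C2-O8 with a bond order of 0.38, and for the new bonds it has C5-O8 with a bond order of 0.41 and C2-O1 with a bond order of 0.29. C5-O1 has made 69% of its change in bond order, and C2-O8 has made 65% of its change in bond order. On the forming side, C5-O8 has made 41% of its change in bond order, and C2-O1 has made 26% of its change in bond order. The four forming and breaking bonds have made 50% of their change in bond order on average. The blind forecast that the transition state would be central holds: the transition state is central.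

Two further facts complete the look of this saddle point. The path runs in one stage. As for the sequence at O1, along the path C5-O1 changes before C2-O1.

The oxygens deserve a glance as well. The calculation starts O1 with a charge of -0.23 e on O1 at the reactant end of the path and brings it to a charge of -0.39 e on O1 at the transition state. For the methoxy oxygen the pair is a charge of -0.36 e on O8 at the reactant end of the path and a charge of -0.47 e on O8 at the transition state.

That leaves the energies, which is where your question began. What follows is electronic energy at ωB97M-V/def2-TZVP on geometries from B3LYP-D3(BJ)/def2-SVP in the gas phase wherever nothing else is named, with each barrier counted from the minimum at the reactant end of the path. The exchange comes with a reaction energy of 1.0 kcal/mol in electronic energy between the minima at the two ends of the path at ωB97M-V/def2-TZVP//B3LYP-D3(BJ)/def2-SVP in the gas phase. The climb you asked about comes out as a barrier of 99.2 kcal/mol in electronic energy above the minimum at the reactant end of the path at ωB97M-V/def2-TZVP//B3LYP-D3(BJ)/def2-SVP in the gas phase. The blind forecast of 48.0 kcal/mol for the barrier in electronic energy above the minimum at the reactant end of the path at ωB97M-V/def2-TZVP//B3LYP-D3(BJ)/def2-SVP in the gas phase came out 51.2 kcal/mol too low.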